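`CCC(=O)[N-:6][N+:9](C)=[CH2:5].N#CC[C:7]#[CH:2]`

Notes for later: what "the barrier" means for this step. Start with the drawing. N6 carries the propanoyl group and a formal negative charge. Its neighbour N9 carries a methyl group and a formal positive charge, and C5 is a bare methylene end double-bonded to N9. On the other molecule, C7 bears the cyanomethyl group, and C2 is the terminal alkyne carbon with its hydrogen. The reaction as drawn: `CCC(=O)[N-:6][N+:9](C)=[CH2:5].N#CC[C:7]#[CH:2]>>CCC(=O)[N:6]1[N:9](C)[CH2:5][C:7](CC#N)=[CH:2]1`. C5-C7 forms and N6-C2 forms. C5-N9 drops to a single bond and C7-C2 drops to a double bond. The product has a five-membered ring holding both nitrogens.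

The step drawn here, read from left to right, is a 1,3-dipolar cycloaddition of an azomethine imine to an alkyne.

What would one expect from the structures alone? The forecaster reasoned that the acyl group on N6 would draw the negative charge into the carbonyl and leave that nitrogen less nucleophilic. It thought this would raise the barrier somewhat. The forecaster judged the alkyne to be close to unactivated, with the cyanomethyl group withdrawing only inductively. The forecaster expected a clearly exothermic step because two single bonds would take the place of one pi bond from each partner and a stable five-membered ring would be gained.

Now for figures. Convention for everything that comes next: unless the sentence names something else, read every energy as electronic energy at ωB97M-V/def2-TZVP on geometries from B3LYP-D3(BJ)/def2-SVP in the gas phase and every barrier as measured from the separated molecules. The calculation finds an 11.8 kcal/mol barrier above the separated molecules, in electronic energy at ωB97M-V/def2-TZVP//B3LYP-D3(BJ)/def2-SVP in the gas phase. The blind forecast of 17.0 kcal/mol for the barrier in electronic energy above the separated molecules at ωB97M-V/def2-TZVP//B3LYP-D3(BJ)/def2-SVP in the gas phase came out 5.2 kcal/mol too high.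

Same saddle point, other starting point: the reactant end of the path is a minimum of its own, and from there the climb comes to a 14.9 kcal/mol barrier above the complex of the two partners, in electronic energy at ωB97M-V/def2-TZVP//B3LYP-D3(BJ)/def2-SVP in the gas phase. Counted from the complex of the two partners the barrier in electronic energy at B3LYP-D3(BJ)/def2-SVP in the gas phase is 4.5 kcal/mol higher than counted from the separated molecules. One caution: in a basis of this size each partner borrows the other's basis functions once the two are close, which lowers the complex and the transition state by a few kcal/mol against the separated molecules (basis-set superposition).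

Next question: what happens when only the method changes and the structures stay put? Level after level on the same structures (the saddle point and the minima on both sides, from B3LYP-D3(BJ)/def2-SVP), the barrier in electronic energy above the separated molecules in the gas phase reads 6.8 kcal/mol at B3LYP-D3(BJ)/def2-SVP, 6.3 kcal/mol at B3LYP-D3(BJ)/6-31G(d), 10.2 kcal/mol at B3LYP-D3(BJ)/def2-TZVP and 11.8 kcal/mol at ωB97M-V/def2-TZVP. Two comparisons are worth keeping in these notes. For the first, with B3LYP-D3(BJ)/def2-SVP as the reference, B3LYP-D3(BJ)/6-31G(d)//B3LYP-D3(BJ)/def2-SVP moves the barrier, counted from the separated molecules, by no more than 0.5 kcal/mol, in electronic energy in the gas phase: the two values count as about the same. For the second, with B3LYP-D3(BJ)/def2-SVP as the reference, B3LYP-D3(BJ)/def2-TZVP//B3LYP-D3(BJ)/def2-SVP gives a barrier, counted from the separated molecules, that is 3.4 kcal/mol higher, in electronic energy in the gas phase.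

Last, where the step leads. This step comes with a reaction energy that comes to -66.6 kcal/mol between the separate, relaxed molecules of the two sides, in electronic energy at ωB97M-V/def2-TZVP//B3LYP-D3(BJ)/def2-SVP in the gas phase. The blind forecast of -38.0 kcal/mol for the reaction energy in electronic energy between the separate, relaxed molecules of the two sides at ωB97M-V/def2-TZVP//B3LYP-D3(BJ)/def2-SVP in the gas phase came out 28.6 kcal/mol too high. The path itself has a reaction energy that comes to -59.5 kcal/mol between the minima at the two ends of the path, in electronic energy at ωB97M-V/def2-TZVP//B3LYP-D3(BJ)/def2-SVP in the gas phase. The geometry's own level has a reaction energy that comes to -59.5 kcal/mol between the minima at the two ends of the path, in electronic energy at B3LYP-D3(BJ)/def2-SVP in the gas phase.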